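I start with what is drawn. The first partner is `C/C=C\CON`, with labels `C/[CH:7]=[CH:6]\[CH2:1]ON`. C7 and C6 share a double bond. C7 carries a methyl group. C6 is joined to C1, and C1 carries the aminooxy group and the hydrogen H1. The second partner is `[CH2:4]=[O:8]`, a carbonyl with two hydrogens on C4 and the oxygen O8. The product is `CC(/C=C/ON)CO`.

Now the bonds. C7-C4 forms. O8-H1 forms. C1-H1 breaks. C7-C6 drops to a single bond. C1-C6 rises to a double bond. C4-O8 drops to a single bond. I count the reacting atoms: C7, C4, O8, H1, C1, C6. They make a ring of six atoms at the transition state.

What would one expect from the structures alone? The forecaster reasoned that the aminooxy group on C1 should make the hydrogen easier to move. It thought that the methyl group on C7 would add a slight cost to the new carbon-carbon bond. The forecaster judged the small carbonyl partner to be a reactive one, yet it expected the six-atom array to demand much reorganisation. From this it expected a barrier that is neither small nor extreme. On the sequence, the forecaster reasoned that the bond from carbon to hydrogen should stretch visibly while the bond from oxygen to hydrogen would still be closing. The forecaster pictured both the carbon-carbon bond and the hydrogen transfer as partly done at the top, so the top should sit in the middle of the path. It expected no hidden intermediate on the way.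

Before I walk the path I fix two conventions. For energies: unless something else is named, an energy here is an electronic energy at B3LYP-D3(BJ)/def2-SVP in the gas phase, and a barrier is counted from the complex of the two partners. For the electronic bookkeeping: the charges are IAO charges and the bond orders are of Wiberg's kind, in the IAO basis.

I begin at the reactant end and look at where C4 stands relative to C7 and where H1 stands between C1 and O8. The calculation gives this situation: 3% into the stretch of the path in which the bonds change, the electronic energy at B3LYP-D3(BJ)/def2-SVP in the gas phase stands at 8.3 kcal/mol above the complex of the two partners; C7-C4 is 2.60 Å long (bond order 0.07), O8-H1 is 1.96 Å long (0.04), C1-H1 is 1.11 Å long (0.88).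

Next I go to the middle of the stretch. The same three bonds are the ones to watch, and the energy beside them. In the calculation, 50% into that stretch the energy stands at 24.5 kcal/mol; C7-C4 is 2.12 Å long (bond order 0.29), O8-H1 is 1.53 Å long (0.17), C1-H1 is 1.16 Å long (0.71).

Where is the top? The calculation says that the transition state lies at 60% of the stretch of the path in which the bonds change. On its position: the blind forecast that the transition state would be central holds: judged by how far the bond changes have come, the transition state is central.

How high is it? The calculation gives a barrier of 27.8 kcal/mol in electronic energy above the complex of the two partners at B3LYP-D3(BJ)/def2-SVP in the gas phase. On the same geometries the calculation also gives a barrier of 32.2 kcal/mol in electronic energy above the complex of the two partners at ωB97M-V/def2-TZVP//B3LYP-D3(BJ)/def2-SVP in the gas phase. On the height: the blind forecast of 27.0 kcal/mol for the barrier in electronic energy above the complex of the two partners at B3LYP-D3(BJ)/def2-SVP in the gas phase came out 0.8 kcal/mol too low, which counts as a hit.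

Do the bonds change one by one? I ask for each where its change is at the midpoint. For the carbon-carbon bond, C7-C4 is half changed at 61% of the stretch of the path in which the bonds change. For the two bonds to the hydrogen, C1-H1 is half changed at 61% of that stretch, and O8-H1 is half changed at 62% of that stretch. On the sequence: the blind forecast that C1-H1 would change before O8-H1 along the path stays open: the calculation does not settle it.

One question remains, the form of the path as a whole. On that: the forecast that the path would run in one stage holds: the path has a single stage.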